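How do the two reactions drawn next compare, from their structures to what the calculation finds for each? The first reaction is `C[NH:11][C:1](=O)[C:2](O)(O)O>>O[CH:2](O)O.C[N:11]=[C:1]=O`. The second reaction is `C[O:8][CH:7](C)[NH:3][CH3:12]>>[H]/[N:3]=[CH:7]\C.C[O:8][CH3:12]`.

What goes into the first reaction is an amide with a methyl group on its nitrogen. That nitrogen, N11, bears the methyl group, the hydrogen H11 and the carbonyl carbon C1. C1 holds the carbonyl oxygen and is also joined to C2, a carbon with three hydroxyl groups on it. The hydrogens of this drawing sit on the methyl group, on N11 and on the three hydroxyl oxygens.

Four bonds change. C2-C1 breaks, and the carbon with its hydroxyl groups parts from the amide. N11-H11 breaks as well. C2-H11 forms, and H11 ends on carbon. N11-C1 rises to a double bond. The three hydroxyl groups on C2 and the methyl group on N11 stay as they are in the drawing. At the end stands methyl isocyanate, in which N11 is doubly bonded to C1 and C1 is still doubly bonded to its oxygen. Beside it stands a carbon with the same three hydroxyl groups and with H11, a carbon-hydrogen bond that was absent at the start. At the saddle point the reacting atoms H11, N11, C1 and C2 form a ring of four atoms. The calculation traces the amide through that ring to methyl isocyanate and the hydroxylated carbon. Each barrier is counted from the minimum at the reactant end of the path; all stand at ωB97M-V/def2-TZVP on geometries from B3LYP-D3(BJ)/def2-SVP in the gas phase. Temperature 298.15 K; zero-point and thermal terms from a frequency calculation at B3LYP-D3(BJ)/def2-SVP. The first reaction's barrier in kcal/mol: electronic energy 95.5; with zero-point energy 89.8; enthalpy 90.1; free energy (harmonic, 1 atm) 89.3; free energy (low modes after Grimme, 1 M) 89.4.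

The reactant of the second reaction joins an ether and an amine at one carbon. C7 bears a methyl group, a hydrogen, the oxygen O8 and the nitrogen N3. O8 carries a methyl group of its own, and N3 carries a hydrogen and the methyl carbon C12. The hydrogens of this drawing sit on the three methyl groups, on C7 and on N3.

The group that moves here is a methyl group. C12-N3 breaks and C12-O8 forms, and C12 ends on oxygen. C7-O8 breaks. C7-N3 rises to a double bond. Every bond to hydrogen stays where it is in the drawing, on each atom that carries one. At the end stands an imine, in which N3 keeps its hydrogen and C7 keeps its hydrogen and its methyl group. Beside it stands dimethyl ether, whose oxygen O8 now holds C12 and the methyl group it started with. At the saddle point the reacting atoms C12, N3, C7 and O8 form a ring of four atoms. In the calculation the reactant passes through that ring to the imine and the ether. From electronic energy to free energy, the second reaction's barrier in kcal/mol reads 95.0 (electronic energy), 91.4 (zero-point energy added), 91.6 (enthalpy), 91.4 (free energy, harmonic, 1 atm), 91.3 (free energy, low modes after Grimme, 1 M). From 1 atm to 1 M neither free-energy barrier moves: in each reaction one species becomes one saddle point. The low modes' treatment after Grimme moves the first reaction's barrier by about 0.0 and the second's by about 0.0 kcal/mol in the last step, apart from the standard state.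

Read side by side, the two drawings have a shape in common. In each, a group passes from a nitrogen to an atom two bonds away from that nitrogen. In each, the carbon next to the nitrogen gives up its bond to the receiving atom, and the carbon-nitrogen bond ends as a double bond. The drawings part in what travels and in what receives it. The travelling group is a hydrogen in the first reaction and a methyl group in the second. The receiving atom is a carbon in the first reaction and an oxygen in the second, and the bond given up is a carbon-carbon bond in the first and a carbon-oxygen bond in the second. The nitrogen compound at the end is an isocyanate in the first reaction and an imine in the second. For the pair as a whole, one or more of the bonds that form or break in the first reaction end at a hydrogen atom, in the second reaction none does; both start from one molecule and end as more than one; the two are paired because their electronic barriers lie within 5.0 kcal/mol, their heavy atoms within three, they share no molecule and are not of one class. The two barriers, within 1.0 kcal/mol of each other in electronic energy, lie 1.9 kcal/mol apart in free energy (low modes after Grimme, 1 M), the second reaction's the higher. Zero-point energy gives -2.1, the step to enthalpy +0.1, the step to free energy -0.6 and the last step +0.2 kcal/mol to the first reaction's barrier less the second's: in sum -2.4 kcal/mol, from +0.5 kcal/mol in electronic energy to -1.9 kcal/mol in free energy (low modes after Grimme, 1 M); a plus raises the first reaction's barrier against the second's. The largest of the four parts is that of zero-point energy; among pairs of this kind (a hydrogen at the changing bonds in one reaction alone; both from one molecule to more than one) chosen as this one is, computed alike, in which one step leads at all, it is that step in 81 of every 100. Adding zero-point energy moves the first reaction's barrier by -5.7 and the second reaction's by -3.6 kcal/mol: the first reaction's step is the lower. N11-H11 breaks in the amide group of the reactant, where it joins H11 to the nitrogen that also bears the methyl group and C1. As drawn, the first reaction starts with seven bonds to hydrogen, the second with eleven. The first reaction has seven modes above 2,500 cm-1 in the reactant and six at the saddle point; the second has eleven and eleven; in both the first count equals the number of bonds to hydrogen atoms; in the first reaction one bond to hydrogen breaks, N11-H11, and one such mode is missing at the saddle point; in the second reaction none breaks and none is missing. The modes above 2,500 cm-1 move the first reaction's barrier by -5.2 and the second's by +0.4 kcal/mol: the first reaction's part is the lower; all other modes together move the first's by -0.5 and the second's by -4.0 kcal/mol. In this pair, as in 82 of 100 of its kind, the lower zero-point step is that of the reaction with a hydrogen among the atoms whose bonds form or break; here every pair of the kind is counted, whichever step leads, and only the two zero-point steps are compared. The modes above 2,500 cm-1 are the stretches of the bonds to hydrogen; in the first reaction the hydrogen whose bond breaks has no such stretch at the saddle point, and that stretch's zero-point energy comes off the barrier; of the gap of 5.6 kcal/mol that the modes above 2,500 cm-1 put between the two zero-point steps, all other modes together close 3.5 kcal/mol again.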